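Which bonds change in `O=c1o[cH:8][cH:5][cH:3][cH:1]1.CCOC(=O)/[CH:6]=[CH:7]/C>>CCOC(=O)[C@H:6]1[C@H:8]2OC(=O)[C@H:1]([CH:3]=[CH:5]2)[C@@H:7]1C`, and what do two kinds of calculation give for the barrier of this step?

Two bonds have to be made, C1-C7 and C8-C6, and no bond breaks outright: the other changes are changes of bond order. As drawn, from left to right, this step is a Diels-Alder reaction of a 2-pyrone with an alkene.

Take the pyrone. It is a six-membered ring of five carbons and one oxygen, and one of those carbons carries the carbonyl oxygen, so the ring is a lactone. From the carbonyl carbon the ring runs through C1, C3, C5 and C8 to the ring oxygen. Each of these four carbons bears one hydrogen. Drawn with alternating bonds, the ring has its double bonds at C1-C3 and C5-C8, with C3-C5 as the single bond between them. The two ends of this four-carbon stretch differ: C1 stands next to the carbonyl carbon, C8 next to the ring oxygen.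

The alkene has its double bond between C6 and C7. C6 carries an ethyl ester group and one hydrogen, C7 a methyl group and one hydrogen.

In the step, C1-C3 drops to a single bond, C5-C8 drops to a single bond, and C3-C5 rises to a double bond. C7-C6 drops to a single bond as well.

The product holds a new six-membered carbocycle, and the lactone bridge now spans C1 and C8, which makes the skeleton bicyclic. C6 keeps the ester group and C7 the methyl group.

Both barriers are electronic energies in the gas phase, counted from the separated molecules, on geometries from B3LYP-D3(BJ)/def2-SVP. At M06-2X/def2-TZVP this step's barrier is 19.0 kcal/mol, at ωB97M-V/def2-TZVP 19.1 kcal/mol: a move by +0.1 kcal/mol. Of its class 57 steps are computed alike: for them that move has a median of +0.1 kcal/mol, and eight of ten lie between -0.4 kcal/mol and +0.5 kcal/mol: this step lies inside that span. The class's median move, +0.1 kcal/mol, is small: what counts on a next step of this class computed alike is the allowance: the barrier at M06-2X/def2-TZVP with the median added came within 0.5 kcal/mol of the barrier at ωB97M-V/def2-TZVP in eight of ten or more of these steps. On this step itself 19.0 kcal/mol with the median added gives 19.1 kcal/mol, 0.0 kcal/mol from the 19.1 kcal/mol at ωB97M-V/def2-TZVP: within that allowance; taken as it is, the barrier at M06-2X/def2-TZVP misses that at ωB97M-V/def2-TZVP by 0.1 kcal/mol; this step is itself among the 57 steps counted.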